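The forecaster thought first of an insertion: ethene would wedge itself into a ring bond of the four-membered ketone. The two reactants are `O=C1CCC1(O)O` and `C=C`. The product is `O=C1CCCCC1(O)O`. In the labelled reaction, `O=[C:9]1C(O)(O)C[CH2:1]1.[CH2:7]=[CH2:2]>>O=[C:9]1C(O)(O)C[CH2:1][CH2:7][CH2:2]1`, the carbonyl carbon is C9 and the ring methylene group next to it is C1. The two carbons of ethene are C7 and C2. Between reactant and product the ring bond C1-C9 breaks. C2-C9 forms at the carbonyl carbon, and C1-C7 forms at the methylene carbon. The double bond C2-C7 drops to a single bond. A four-membered ring thus becomes a six-membered one, and the four reacting atoms make a ring of four at the saddle point.

The forecaster reasoned that a single bond and a double bond could not combine through a symmetric arrangement with good overlap. It reasoned that the transition state would therefore be distorted, and it expected a barrier above that of ordinary pericyclic steps. The forecaster argued that the product should be the more stable side and that this should pull the transition state toward the reactants. It reasoned that the cost of breaking a ring bond would push the transition state back, so it guessed a central position. The forecaster held that C9 would be electrophilic and would carry partial positive character when C1-C9 is stretched. The forecaster concluded that C2-C9 should be further formed than C1-C7, and it expected C2-C9 to be the shorter of the two new contacts.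

At the saddle point the geometry has lengths of 1.70 Å for C2-C9 and 2.39 Å for C1-C7 and 1.85 Å for C1-C9 at the transition state. For what follows on bonding, the charges are IAO charges and the bond orders are of Wiberg's kind, in the IAO basis, at B3LYP-D3(BJ)/def2-SVP on the data set's geometries. The bond to the carbonyl carbon has a C2-C9 bond order of 0.65 at the transition state, and the bond to the methylene carbon has a C1-C7 bond order of 0.20. The ring bond keeps a C1-C9 bond order of 0.60, and the ethene unit has a C2-C7 bond order of 1.25. On how far each new bond has come: C2-C9 stands at 66% of its change in bond order, and C1-C7 stands at 20% of its change in bond order. For the ring bond, C1-C9 stands at 38% of its change in bond order. Over the set, the three forming and breaking bonds have made 41% of their change in bond order on average. The atoms of the ring bond carry a charge of 0.28 e on C9 and a charge of -0.32 e on C1.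

The energies need a convention: unless something else is named, an energy here is an electronic energy at B3LYP-D3/TZVP in the gas phase, and a barrier is counted from the separate reactants, each as the data set optimised it on its own. The energies are the RGD1 data set's own, at B3LYP-D3/TZVP; the set assigned the saddle point to this reaction with a trained classifier and reports no path followed from it at a DFT level; bond orders and charges are ours, at B3LYP-D3(BJ)/def2-SVP on the data set's geometries. The calculation gives a 45.0 kcal/mol barrier in electronic energy at B3LYP-D3/TZVP in the gas phase (above the separate reactants, each as the data set optimised it on its own). For the two sides it gives a reaction energy of -55.8 kcal/mol in electronic energy at B3LYP-D3/TZVP in the gas phase (between the molecules of the two sides, each as the data set optimised it on its own). The back reaction faces a reverse barrier of 100.8 kcal/mol in electronic energy at B3LYP-D3/TZVP in the gas phase (above the product as the data set optimised it on its own).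

The verdicts come item by item. On the height: the blind forecast of 72.0 kcal/mol for the barrier in electronic energy at B3LYP-D3/TZVP in the gas phase (above the separate reactants, each as the data set optimised it on its own) came out 27.0 kcal/mol too high. On the position of the saddle point: the blind forecast that the transition state would be central holds: the saddle point is central. On the bond at the carbonyl carbon: the blind forecast of 2.15 Å for C2-C9 at the transition state came out 0.45 Å too long. On the bond at the methylene carbon: the forecast of 2.30 Å for C1-C7 came out 0.09 Å too short, which counts as a hit.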